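How does the reaction `N#CC[C:1]#[N+:6][S-:3].C1CC[C:4](=[O:9])C1>>N#CC[C:1]1=[N:6][S:3][C:4]2(CCCC2)[O:9]1` run from the two partners to the new ring, and how high is the barrier on the way?

Two bonds have to form, C1-O9 and S3-C4, and no bond is drawn as broken outright. C1-N6 drops to a double bond, and O9-C4 drops to a single bond. C1 is the carbon of the nitrile sulfide that carries the cyanomethyl group, and it is triply bonded to N6, which bears the formal positive charge. N6 is joined to S3, which bears the formal negative charge. C4 is the carbonyl carbon of the ketone and O9 is its oxygen, so the two ends of the three-atom chain C1, N6, S3 join the two atoms of the carbonyl group. The new ring holds C1, N6, S3, C4 and O9. C4 also stays in its carbocycle, so it becomes a spiro centre. The formal charges are gone in the drawn product, and the cyano group with its methylene link stays as drawn.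

The step drawn here, read from left to right, is a 1,3-dipolar cycloaddition of a nitrile sulfide to a carbonyl group.

The drawing leaves open the place of the transition state on the path, its height and the progress of the forming bonds there. For the numbers that answer this, the level is B3LYP-D3(BJ)/def2-SVP in the gas phase and the energies are given in electronic energy, unless something else is named; a barrier is counted from the complex of the two partners. The charges are IAO charges and the bond orders are of Wiberg's kind, in the IAO basis.

The pairs of atoms to watch along the path are C1 with O9 and S3 with C4. 1% into the stretch of the path in which the bonds change, the electronic energy at B3LYP-D3(BJ)/def2-SVP in the gas phase stands at 6.6 kcal/mol above the complex of the two partners; C1-O9 is 2.33 Å long (bond order 0.05), S3-C4 is 3.03 Å long (0.06).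

Where does the transition state lie? The transition state comes at 36% of the stretch of the path in which the bonds change.

How high does the path climb at that saddle point? The climb comes out as a 14.8 kcal/mol barrier in electronic energy above the complex of the two partners at B3LYP-D3(BJ)/def2-SVP in the gas phase. A second calculation on the same structures gives a 15.7 kcal/mol barrier in electronic energy above the complex of the two partners at ωB97M-V/def2-TZVP//B3LYP-D3(BJ)/def2-SVP in the gas phase.

How far have the forming bonds come at the transition state? The two forming bonds have made 32% of their change in bond order at the transition state, on average: by that measure (under 40% early, over 60% late) it is early; where it lies on the way, in per cent of the stretch, is another measure. Along the path the bonds change in one stage.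

Beyond the saddle point, the bonds to read are again C1-O9 and S3-C4. 77% into the stretch of the path in which the bonds change, the electronic energy at B3LYP-D3(BJ)/def2-SVP in the gas phase stands at 4.9 kcal/mol below the complex of the two partners; C1-O9 is 1.40 Å long (bond order 0.95), S3-C4 is 2.37 Å long (0.70). At 77% of that stretch the path is not yet at its end: the energy there lies 17.4 kcal/mol above the minimum at the product end of the path. The step has a -22.3 kcal/mol reaction energy in electronic energy between the minima at the two ends of the path at B3LYP-D3(BJ)/def2-SVP in the gas phase. On the same geometries the more reliable ωB97M-V/def2-TZVP gives this step a reaction energy of -31.9 kcal/mol.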